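`Cl[C:3]#[N+:1][O-:8].CC(=O)[C:2]1=[CH:7]CCCC1>>CC(=O)[C@:2]12CCCC[C@H:7]1[O:8][N:1]=[C:3]2Cl`

`Cl[C:3]#[N+:1][O-:8].CC(=O)O[C:2]1=[CH:7]CCCC1>>CC(=O)O[C@:2]12CCCC[C@H:7]1[O:8][N:1]=[C:3]2Cl`

The two reactions drawn here belong to one class: read from left to right, each is a 1,3-dipolar cycloaddition of a nitrile oxide to an alkene.

One change between the two drawings: the group on C2 of the alkene. The acetyl member has an acetyl group there, bonded through its carbonyl carbon, giving a ketone. The acetoxy member has an acetoxy group there, bonded through its ester oxygen, giving an enol ester. The nitrile oxide is the same in both: C3 bears chlorine and is triple-bonded to N1, N1 carries the positive charge, and O8 on N1 carries the negative one. The alkene partner is a cyclohexene, a six-membered ring with the double bond C2-C7; C7 bears one hydrogen. In both members two bonds form, C3-C2 and O8-C7, and no bond breaks as drawn. C3-N1 drops from a triple to a double bond, and C2-C7 drops to a single bond. The varied group sits directly on C2, an atom that gains a bond, and stays there in the product. Each product is bicyclic: a new five-membered ring of C2, C3, N1, O8 and C7 is fused along C2-C7 to the six-membered carbon ring. C3 keeps its chlorine and C7 its hydrogen.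

Gaps of 1.0 kcal/mol or less are left uncalled; the level and the medium stay the same throughout: B3LYP-D3(BJ)/def2-SVP, in the gas phase; no structure is optimised anew for the other kind of energy: geometries and harmonic frequencies are those of B3LYP-D3(BJ)/def2-SVP; for either member a barrier is the height above the separated molecules; a free energy here means 298.15 K and an ideal gas at 1 atm for every molecule; the free energy, unlike the electronic energy, counts that two separate molecules give up free motion to reach one saddle point.

The acetyl member's barrier stands at 2.6 kcal/mol and the acetoxy member's at 7.8 kcal/mol in electronic energy: the acetyl member has the lower one, by 5.2 kcal/mol.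

In free energy the calculation gives 17.7 kcal/mol for the acetyl member and 21.7 kcal/mol for the acetoxy member: the two lie 4.0 kcal/mol apart, and the acetyl member has the lower barrier.

Between electronic energy and free energy the two barriers move by +15.1 kcal/mol (the acetyl member) and +13.9 kcal/mol (the acetoxy member); the gap, the acetoxy member's barrier less the acetyl member's, goes from +5.2 kcal/mol to +4.0 kcal/mol: a move of 1.2 kcal/mol.

Over 781 counted pairs, made of 884 reactions of this class, the same change of the kind of energy moves a barrier by 13.0 kcal/mol in the median and a pair's gap by 0.4 kcal/mol, sizes without sign; eight of ten gaps move by 0.8 kcal/mol or less; where the gap is called in electronic energy, in 445 pairs, the order holds in free energy in 367, turns in none and is too close to call in 78; this pair is among those counted.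

With a further pair of the class in view, the estimate of the gap in free energy is the gap in electronic energy, to within 0.8 kcal/mol in eight cases of ten; a barrier by itself moves by 13.0 kcal/mol in the median, at least twice as far as a gap (0.4 kcal/mol); these numbers leave aside how near the harmonic treatment comes to the truth.

For this pair the gap's move is 1.2 kcal/mol: beyond the 0.8 kcal/mol of eight in ten; and the order stands: the lower barrier is the acetyl member's in electronic energy and in free energy.

How often such an estimate holds was counted on some computed cases of the class; for further cases it may hold less often.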